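The drawing comes first: `O(C(NC/C=C\c1nc(co1)C(OCc1cccc2c1[c:1]([Cl:9])cn2C)=O)=O)C.c1n[n-:3]cc1>>O(C(=O)c1coc(/C=C\CNC(=O)OC)n1)Cc1c2c(n(C)c[c:1]2-[n:3]2nccc2)ccc1.[Cl-:9]`. In the substrate, C1 belongs to a five-membered ring and bears Cl9. One ring neighbour of C1 is a carbon shared with the six-membered ring; the other is a carbon bonded to the ring nitrogen that carries the methyl group. Next to that shared carbon, the six-membered ring has a carbon bearing the methylene group of the ester. In the pyrazolide, N3 is a ring atom with the formal negative charge, bonded to the second ring nitrogen. On the product side, C1-N3 is a new bond, C1-Cl9 is lost, and the negative charge stands on the chloride.

In kind, the step is an attack of an anion at a halogen-bearing aromatic carbon.

How high is the saddle point between these two sides? And before any answer is trusted, what has to be known: which kind of energy, and counted from which zero? The setting comes in here: the scale is gas-phase electronic energy, from the separate molecules, if nothing else is said. The structures and energies were produced by the neural network potential OrbMol v2.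

In that setting the step has a barrier that comes to 17.4 kcal/mol in electronic energy above the separated molecules. What happens to that figure once vibrations and temperature enter? Treating low modes after Grimme gives each vibration an entropy between that of a harmonic oscillator and that of a free rotor, closer to the rotor the softer the vibration, while zero-point energy and enthalpy stay harmonic. Free energy (low modes after Grimme, 1 atm and 298 K) instead of electronic energy lifts the barrier counted from the separated molecules by 11.4 kcal/mol. For the free energy, the computation yields a barrier that comes to 28.8 kcal/mol in free energy above the separated molecules. A single initial conformer underlies the barrier.

Is the zero itself beyond question? Both figures so far share one zero, and the two partners offer a second one. How far apart do the two lie? From the partners' complex the electronic barrier is 14.5 kcal/mol higher than from the separated molecules. This second count gives the step a barrier that comes to 31.9 kcal/mol in electronic energy above the complex of the two partners. Its free-energy counterpart is a barrier that comes to 31.4 kcal/mol in free energy above the complex of the two partners.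

What lies on the product side?

This step shows a reaction energy of -46.6 kcal/mol in electronic energy from start to end of the path, where the products remain together as one complex (a count from the complex of the reactants, not from the isolated molecules). The potential mimics ωB97M-V with def2-TZVPD. A shift fitted to DFT on steps of this kind lowered the energy of the saddle point by three tenths of a kcal/mol.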